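`Cc1ccc([N+:1]([BH3-:6])=[CH2:4])cc1`

Three groups sit on N1 in the drawing `Cc1ccc([N+:1]([BH3-:6])=[CH2:4])cc1>>Cc1ccc([N:1]([BH2:6])[CH3:4])cc1`: an aryl ring with a methyl group para to the nitrogen, the boron B6, and the methylene end C4. As drawn, from left to right, this step is a hydride shift from boron to carbon in the Lewis adduct of a borane and an imine. The step starts from the Lewis adduct of the borane and the imine, and the B-N bond stays; the saddle point and the path are computed here for that adduct alone, in the gas phase. On the left, N1 carries a formal plus charge and B6 a formal minus charge. B6 holds three hydrogens, H6 among them. C4 holds two hydrogens and is double-bonded to N1; outside the ring, it is the one carbon with a double bond. B6 and C4 are both neighbours of N1, and H6 passes from the one to the other. B6-H6 breaks, and the new bond H6-C4 forms. C4-N1 drops to a single bond. On the right, both formal charges are gone and B6 has two hydrogens. C4 now has three hydrogens, and the product holds two methyl groups, one on the ring and C4 on N1. The geometries are those optimised in the gas phase, and a solvent model enters by single-point energies on them; the level is B3LYP-D3(BJ)/def2-SVP throughout, and the kind of energy is electronic; the zero of every barrier is the reactant at its lowest located minimum. This step has a barrier of 27.2 kcal/mol in the gas phase and one of 30.3 kcal/mol in a conductor-like polarizable continuum model of acetonitrile, and the shift is +3.1 kcal/mol. Among the steps counted for the class, 108 in all, this change of medium moves the barrier by +2.7 kcal/mol in the median; +1.9 kcal/mol to +3.3 kcal/mol covers eight of ten steps; this step is one of the counted; it lies within that span. As for a further step of this class, the barrier in the gas phase plus 2.7 kcal/mol serves as the estimate of the one in the conductor-like model of acetonitrile; that estimate has a margin of 0.8 kcal/mol (so far does the span reach from its median); the margin tells how well the one medium's barrier can stand in for the other's, nothing on the continuum model's accuracy. On the present step 27.2 kcal/mol plus 2.7 kcal/mol comes out at 29.9 kcal/mol; computed in the conductor-like model of acetonitrile, the barrier is 30.3 kcal/mol; the gap, 0.4 kcal/mol, lies inside the margin; the barrier in the gas phase, left as it is, lies 3.1 kcal/mol from the value computed in the conductor-like model of acetonitrile.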